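Let us begin with what the forecaster could see and what it could not. It saw the two reactants, `[H]/N=[CH:1]\C` and `N[CH:7]=[O:9]`, the product `[H]/N=[C:1](\C)[O:9][CH2:7]N`, and which bonds change. It saw no number of the calculation.

What do the drawings tell you? In the reactants H1 sits on C1, the carbon that also bears the methyl group and the double bond to nitrogen. In the other molecule C7 is doubly bonded to O9 and bears an amino group. In the product the former H1 sits on C7, and O9 bridges C1 and C7. So H1-C7 forms, C1-O9 forms, and C1-H1 breaks. The four atoms C1, H1, C7 and O9 make up a ring of four at the transition state.

How did the reasoning run? The forecaster pictured H1 shifting as a hydride to C7 while O9 bonds to C1. It reasoned that a transfer in a ring of four is poorly aligned. The forecaster judged that neither reactant is activated. In the forecaster's view the carbon C1 should be a weak electrophile, and the amino group should make C7 a reluctant taker of hydride. It thought that the amino group and the methyl group would give some support to positive character on their carbons, but it expected that help to be small. From this the forecaster inferred a height for the barrier.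

And the position of the transition state? The forecaster argued that what the amide gives up would be repaid in the product. It therefore expected a reaction energy close to zero and a central transition state. There, the forecaster thought, C1-H1 would be stretched with the hydrogen not yet handed over, and C1-O9 would be forming but still long.

Now to the calculation, geometry before energies. The saddle point shows lengths of 1.71 Å for H1-C7 and 1.53 Å for C1-O9 and 1.30 Å for C1-H1 at the transition state. A word on definitions: bond orders are Wiberg bond orders in the IAO basis and charges are IAO charges, at B3LYP-D3(BJ)/def2-SVP on the data set's geometries. How far has each bond changed there? In shares of the change: C1-O9 has made 68% of its change in bond order at the transition state, and C1-H1 has made 40% of its change in bond order. For the third bond, H1-C7 has made 26% of its change in bond order. Over the set, on average the three forming and breaking bonds stand at 45% of their change in bond order. The carbon-oxygen bond of the amide is also part of the ring, and the calculation gives a bond order of 1.15 for C7-O9.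

Next the energies, and here you need a convention: unless something else is named, an energy here is an electronic energy at B3LYP-D3/TZVP in the gas phase, and a barrier is counted from the separate reactants, each as the data set optimised it on its own. The energies are the RGD1 data set's own, at B3LYP-D3/TZVP; the set assigned the saddle point to this reaction with a trained classifier and reports no path followed from it at a DFT level; bond orders and charges are ours, at B3LYP-D3(BJ)/def2-SVP on the data set's geometries. How high is the climb? The calculation gives a 71.1 kcal/mol barrier in electronic energy at B3LYP-D3/TZVP in the gas phase (above the separate reactants, each as the data set optimised it on its own). Between the two sides it gives a reaction energy of -5.3 kcal/mol in electronic energy at B3LYP-D3/TZVP in the gas phase (between the molecules of the two sides, each as the data set optimised it on its own). For the way back it gives a 76.4 kcal/mol reverse barrier in electronic energy at B3LYP-D3/TZVP in the gas phase (above the product as the data set optimised it on its own).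

That leaves the verdicts, item by item. On the barrier: the blind forecast of 44.0 kcal/mol for the barrier in electronic energy at B3LYP-D3/TZVP in the gas phase (above the separate reactants, each as the data set optimised it on its own) was 27.1 kcal/mol too low. On the breaking bond: the blind forecast of 1.38 Å for C1-H1 at the transition state was 0.08 Å too long, which counts as a hit. On the new bond to oxygen: the forecast of 1.95 Å for C1-O9 was 0.42 Å too long. On the position of the saddle point: the blind forecast that the transition state would be central holds: the transition state is central.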